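`C[C@@H:6](Cc1ccccc1)[C:3](=O)[CH:9]=[N+:2]=[N-:4]`

A carbonyl carbon, C3, stands between a diazo carbon and a branched alkyl carbon in the reactant, an alpha-diazo ketone: `C[C@@H:6](Cc1ccccc1)[C:3](=O)[CH:9]=[N+:2]=[N-:4]>>C[C@@H:6](Cc1ccccc1)[CH:9]=[C:3]=O.[N:2]#[N:4]`. The step drawn here, read from left to right, is a Wolff rearrangement. C3 bears the carbonyl oxygen, and its two carbon neighbours are C6 and C9. C6 is a stereocentre with four different substituents: a hydrogen, a methyl group, a benzyl group and C3. The phenyl ring of the benzyl group is separated from C6 by one methylene carbon and holds no labelled atom. C9 bears one hydrogen and is drawn with a double bond to N2. N2 carries a formal positive charge and is doubly bonded to the terminal atom N4, which carries a formal negative charge. C6-C3 breaks and C6-C9 forms, so C6 exchanges one carbon neighbour for another, and its hydrogen, methyl group and benzyl group stay in place. C9-N2 breaks, which releases N2 and N4 as dinitrogen, `[N:2]#[N:4]`, with N2-N4 drawn as a triple bond. C3-C9 rises to a double bond. In the ketene `C[C@H:6]([CH:9]=[C:3]=O)Cc1ccccc1`, C3 now bears only C9 and the oxygen, each by a double bond, and C9 bears its hydrogen, C6 and C3. C6 has the same configuration as drawn, with C9 in the place of C3. Neither product carries a formal charge. Gas phase, electronic energies, barriers from the reactant at its lowest located minimum; the geometries come from B3LYP-D3(BJ)/def2-SVP. 37.0 kcal/mol at M06-2X/def2-TZVP, 33.3 kcal/mol at ωB97M-V/def2-TZVP: this step's barrier moves by -3.7 kcal/mol between the two. Its class, 104 steps computed alike, has a median of -4.0 kcal/mol for that change, with eight of ten from -4.3 kcal/mol to -3.7 kcal/mol: this step lies at the upper edge of that span. Add the class's median to a barrier at M06-2X/def2-TZVP: in eight of ten or more of these steps the sum lay within 0.3 kcal/mol of the barrier at ωB97M-V/def2-TZVP; on a next step of the class allow for as much. This step's own sum, 33.0 kcal/mol, misses its barrier at ωB97M-V/def2-TZVP by 0.3 kcal/mol: within the allowance; taken as it is, the barrier at M06-2X/def2-TZVP misses that at ωB97M-V/def2-TZVP by 3.7 kcal/mol; this step is itself among the 104 steps counted.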